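`C[C:3]#[N+:8][CH-:2]/[CH:9]=[C:1](/c1ccc(Cl)cc1)[CH3:10]`

A: The bonds to account for are H10-C10, which breaks, and H10-C3, which forms, in `C[C:3]#[N+:8][CH-:2]/[CH:9]=[C:1](/c1ccc(Cl)cc1)[CH3:10]>>C/[CH:3]=[N:8]/[CH:2]=[CH:9]\[C:1](c1ccc(Cl)cc1)=[CH2:10]`.

B: Name the step for me.

A: The step drawn here, read from left to right, is a [1,6] shift of hydrogen from a methyl group, cis to the dipole on the far carbon of the vinyl group, to the nitrile carbon of a C-vinyl nitrile ylide, giving a 2-azatriene.

B: Then walk me through the drawn atoms on the left.

A: C10 is the methyl carbon on C1, and it holds H10. C1 also carries the chlorophenyl ring and is doubly bonded to C9. C9 is joined to C2, which bears the formal negative charge. C2 is joined to N8, which bears the formal positive charge. The reactant draws N8 triply bonded to C3, and C3 carries the remaining methyl group.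

B: Now the right-hand side.

A: There C3 holds the former H10 and is doubly bonded to N8, and neither N8 nor C2 has a formal charge. C10-C1 rises to a double bond, so C10 is a terminal methylene. C1-C9 drops to a single bond. C9-C2 rises to a double bond.

B: So H10 has to cross from C10 to C3, the two ends of a chain running through C1, C9, C2 and N8.

A: Then we need the ground rules for the numbers. Unless the sentence names something else, read every energy as electronic energy at B3LYP-D3(BJ)/def2-SVP in the gas phase and every barrier as measured from the minimum at the reactant end of the path. By bond order is meant the Wiberg bond order in the IAO basis.

B: Where do H10-C10 and H10-C3 stand on the way up?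

A: With the eye on H10, at 25% of the stretch of the path in which the bonds change, the electronic energy at B3LYP-D3(BJ)/def2-SVP in the gas phase is 5.4 kcal/mol above the minimum at the reactant end of the path, with H10-C3 at 1.97 Å (bond order 0.07), H10-C10 at 1.12 Å (0.87).

B: Where does the transition state lie?

A: The transition state is reached at 64% of the stretch of the path in which the bonds change.

B: And by the bond orders: early, central or late?

A: Early or late is judged here by the bond orders: on average the two forming and breaking bonds have come 42% of their way at the transition state (early under 40%, late over 60%), which makes it central; the place on the way, in per cent of the stretch, is a second measure.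

B: How high is the barrier?

A: The calculation finds a barrier that comes to 10.2 kcal/mol above the minimum at the reactant end of the path, in electronic energy at B3LYP-D3(BJ)/def2-SVP in the gas phase. Beside it stands a barrier that comes to 11.9 kcal/mol above the minimum at the reactant end of the path, in electronic energy at ωB97M-V/def2-TZVP//B3LYP-D3(BJ)/def2-SVP in the gas phase. The path has a single stage.

B: Where do H10-C3 and H10-C10 stand on the way down?

A: Back at H10, at 97% of the stretch of the path in which the bonds change, the electronic energy at B3LYP-D3(BJ)/def2-SVP in the gas phase is 5.1 kcal/mol below the minimum at the reactant end of the path, with H10-C3 at 1.10 Å (bond order 0.86), H10-C10 at 1.98 Å (0.05). At 97% of that stretch the path is not yet at its end: the energy there lies 11.8 kcal/mol above the minimum at the product end of the path. The step has a reaction energy that comes to -16.9 kcal/mol between the minima at the two ends of the path, in electronic energy at B3LYP-D3(BJ)/def2-SVP in the gas phase. With the geometries unchanged, a better level, ωB97M-V/def2-TZVP, gives this step a reaction energy of -24.5 kcal/mol.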